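Which groups sit at the reacting atoms of `CC[N-:4]/[N+:6](C)=[N:2]/C.CC(=O)[C:7]#[CH:1]>>CC[N:4]1[N:6](C)[N:2](C)[CH:1]=[C:7]1C(C)=O`? N4 carries an ethyl group, and N2 and N6 carry a methyl group each. C7 carries an acetyl group, and C1 carries a hydrogen.

As drawn, from left to right, this step is a 1,3-dipolar cycloaddition of an azimine to an alkyne.

What are the two molecules on the left? The azimine is an open chain of three nitrogens, N4, N6 and N2, with a formal negative charge on N4, a formal positive charge on N6 and a double bond between N6 and N2. The alkyne is a methyl ketone whose carbonyl carbon is bonded to C7, and C7 is triply bonded to the terminal carbon C1.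

What stands on the right? One neutral molecule, built on a ring of five atoms in the order N4, N6, N2, C1, C7. None of the three ring nitrogens bears a formal charge.

Which bonds are new, and which are gone? Two bonds form: N2-C1 and N4-C7. No bond breaks as drawn. N2-N6 drops to a single bond, and C1-C7 drops to a double bond.

The comparison is of electronic energies in the gas phase; one set of geometries, optimised at B3LYP-D3(BJ)/def2-SVP, serves both levels; reaction energies are differences between the separate, relaxed molecules of the two sides. At B3LYP/def2-SVP this step's reaction energy is -53.8 kcal/mol; at B3LYP-D3(BJ)/def2-SVP it is -62.1 kcal/mol: a shift of -8.3 kcal/mol. Within the class, over 413 counted steps, the median shift is -8.1 kcal/mol and eight of ten fall between -9.8 kcal/mol and -6.8 kcal/mol; among those counted, this step lies inside that span. With a further step of this class in hand, the estimate of the reaction energy at B3LYP-D3(BJ)/def2-SVP is the value at B3LYP/def2-SVP less 8.1 kcal/mol, allowing 1.7 kcal/mol, that span's farthest reach from its median; what the margin covers is the shift's spread among the counted steps, not the error of either level. On this step: -53.8 kcal/mol less 8.1 kcal/mol gives -61.9 kcal/mol; at B3LYP-D3(BJ)/def2-SVP the calculation gives -62.1 kcal/mol, 0.2 kcal/mol away, inside the margin. This step's reaction energy is better taken from ωB97M-V/def2-TZVP, which on the same geometries gives -60.1 kcal/mol.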